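Here is the step on our board, `FC(F)(F)[C@@H:7]([C@H:5](F)[CH:3]=[CH2:4])[CH:6]=[CH2:8]>>FC(F)(F)/[CH:7]=[CH:6]\[CH2:8][CH2:4]/[CH:3]=[CH:5]\F`, and we begin on its left side. C5 carries a fluorine atom and a vinyl arm, running through C3 to the methylene end C4. Its neighbour C7 carries the trifluoromethyl group and a second vinyl arm, running through C6 to the methylene end C8. The fluorine and the trifluoromethyl group therefore sit on the two carbons of the bond C5-C7, and neither sits on a methylene end.

Now we read across to the right side. C4-C8 forms and C5-C7 breaks. C3-C5 rises to a double bond, as does C7-C6, while C4-C3 drops to a single bond, as does C6-C8. The six carbons now make an open chain, with C5 and C7 at its two ends.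

As drawn, from left to right, this step is a Cope rearrangement.

The saddle point and the minima on both sides were optimised at B3LYP-D3(BJ)/def2-SVP, in gas phase, and at the saddle point the reacting atoms form a ring of six atoms, a chair. Three questions go on the board. How high is this saddle point at the level that located it? What do other levels give on those structures? And where does the product stand against the reactant?

Before any number, unless the sentence names something else, read every energy as electronic energy at B3LYP-D3(BJ)/def2-SVP in the gas phase and every barrier as measured from the reactant at its lowest located minimum. For the optimised structures, the calculation gives a 30.9 kcal/mol barrier at B3LYP-D3(BJ)/def2-SVP in the gas phase, in electronic energy, above the reactant at its lowest located minimum. We now keep the structures and change the level. A single point brings a 34.6 kcal/mol barrier at M06-2X/6-311+G(d,p)//B3LYP-D3(BJ)/def2-SVP in the gas phase, in electronic energy, above the reactant at its lowest located minimum. Another single point, with the next basis set, brings a 35.3 kcal/mol barrier at M06-2X/def2-TZVP//B3LYP-D3(BJ)/def2-SVP in the gas phase, in electronic energy, above the reactant at its lowest located minimum.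

Now the two ends of the path. The optimised minima come with a -0.9 kcal/mol reaction energy at B3LYP-D3(BJ)/def2-SVP in the gas phase, in electronic energy, between the reactant and the product, each at its lowest located minimum. Our first single-point level yields a 0.5 kcal/mol reaction energy at M06-2X/6-311+G(d,p)//B3LYP-D3(BJ)/def2-SVP in the gas phase, in electronic energy, between the reactant and the product, each at its lowest located minimum. The second yields a 0.4 kcal/mol reaction energy at M06-2X/def2-TZVP//B3LYP-D3(BJ)/def2-SVP in the gas phase, in electronic energy, between the reactant and the product, each at its lowest located minimum.

How far does each single-point barrier lie from the one at the geometry's own level? We take them in the same order. From B3LYP-D3(BJ)/def2-SVP to M06-2X/6-311+G(d,p)//B3LYP-D3(BJ)/def2-SVP the barrier, counted from the reactant at its lowest located minimum, rises by 3.7 kcal/mol; both barriers are in electronic energy in the gas phase. Next on the board, from B3LYP-D3(BJ)/def2-SVP to M06-2X/def2-TZVP//B3LYP-D3(BJ)/def2-SVP the barrier, counted from the reactant at its lowest located minimum, rises by 4.4 kcal/mol; both barriers are in electronic energy in the gas phase.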